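`COC(=O)[N:5]=[N+:8]=[N-:2].O=C[CH:6]=[CH2:9]>>COC(=O)[N:5]1[N:8]=[N:2][C@@H:6](C=O)[CH2:9]1`

`COC(=O)[N:5]=[N+:8]=[N-:2].N#CC[CH:6]=[CH2:9]>>COC(=O)[N:5]1[N:8]=[N:2][C@H:6](CC#N)[CH2:9]1`

The two reactions shown share their class: either one, taken from left to right as drawn, is a 1,3-dipolar cycloaddition of an azide to an alkene.

Both reactions start from the same azide, its chain N5, N8, N2 running out from the methyl ester group on N5. Each pairs it with a terminal alkene whose double bond C6-C9 has a methylene end at C9. The right-hand side of each is one molecule: a ring of five atoms, N5, N8, N2, C6, C9 in that sequence. In both reactions this ring has two bonds that the left-hand side lacks, N5-C9 and N2-C6. No pair of atoms bonded on the left stands apart on the right. N5-N8 drops to a single bond, C9-C6 drops to a single bond, and the formal charges of the azide are gone from the drawing.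

The one group that changes is the group on C6: a formyl group in the formyl member, a cyanomethyl group in the cyanomethyl member. On the left-hand side it sits on an alkene carbon, on the right-hand side on a ring carbon, and on both sides that carbon is C6, an atom whose bonds change. In the formyl member the carbonyl carbon is bonded straight to C6. In the cyanomethyl member a methylene carbon is bonded to C6 and carries the cyano group.

Two reaction energies within 1.0 kcal/mol of each other are too close to call; otherwise the more negative one is named as the lower; structures are not part of the comparison: reactants and products are those optimised at B3LYP-D3(BJ)/def2-SVP for both levels; both reaction energies are defined alike: the difference between the separate, relaxed molecules of the two sides, with the left-hand side subtracted; the four reaction energies are electronic energies, computed for the gas phase.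

The formyl member has a reaction energy of -25.1 kcal/mol at M06-2X/def2-TZVP, the cyanomethyl member one of -28.2 kcal/mol; the two differ by 3.1 kcal/mol, with the cyanomethyl member the lower.

Taken at ωB97M-V/def2-TZVP, the reaction energy is -27.6 kcal/mol in the formyl member's case and -31.0 kcal/mol in the cyanomethyl member's; the two differ by 3.4 kcal/mol, with the cyanomethyl member the lower.

The cyanomethyl member's reaction energy less the formyl member's equals the energy of an exchange on paper, in which the cyanomethyl member's reaction runs forwards and the formyl member's backwards.

From M06-2X/def2-TZVP to ωB97M-V/def2-TZVP, -2.5 kcal/mol is the shift of the formyl member's reaction energy and -2.8 kcal/mol that of the cyanomethyl member's; the difference was -3.1 kcal/mol and becomes -3.4 kcal/mol: a change of 0.3 kcal/mol.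

The count for this class covers 490 pairs built from 505 reactions: by size, reaction energies shift by 3.4 kcal/mol in the median and differences change by 0.2 kcal/mol; eight in ten differences change by no more than 0.4 kcal/mol; a lower member is named at M06-2X/def2-TZVP in 333 pairs; at ωB97M-V/def2-TZVP that member stays lower in 317, gives way in none, and the call is too close in 16; that count includes this pair.

On a further pair from this class, the difference at M06-2X/def2-TZVP is kept as the estimate at ωB97M-V/def2-TZVP, with 0.4 kcal/mol either way covering eight cases out of ten; the ranking is kept in 317 of 333 ranked pairs; single reaction energies are shifted at least twice as much, 3.4 kcal/mol against 0.2 kcal/mol in the median; whether either level is right in itself, these counts do not say.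

The rule, applied to this pair, misses by 0.3 kcal/mol, within the 0.4 kcal/mol allowed; the ranking is the same both times: the cyanomethyl member lies lower at M06-2X/def2-TZVP and at ωB97M-V/def2-TZVP.

How often such an estimate holds was counted on some computed cases of the class; for further cases it may hold less often.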